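Student: When someone quotes "the barrier" of this rearrangement, which number do they mean?

Let us start from the structures as drawn. In `C=C[C@H:1]([O:5][CH:3]=[CH2:7])[CH:2]=[CH2:4]` the carbon C1 bears O5 and two vinyl groups, one of which is C2 with its terminal methylene C4. O5 in turn bears a vinyl group made of C3 and the terminal methylene C7. The product is `C=C/[CH:1]=[CH:2]\[CH2:4][CH2:7][CH:3]=[O:5]`. To get there, C7-C4 forms and O5-C1 breaks. C3-O5 rises to a double bond and C1-C2 rises to a double bond. C7-C3 drops to a single bond and C2-C4 drops to a single bond. The reacting atoms form a ring of six atoms in the transition state, with chair shape.

The forecaster reasoned that the spare vinyl group on C1 would spread out the allylic character developing there. It expected the barrier to come down somewhat from that of a plain allyl vinyl ether. The forecaster thought that the cis alkene would place this vinyl group pseudoaxially, and that this would cancel part of the benefit. For the reaction energy, it expected a marked release of energy from trading a carbon-carbon double bond for a carbonyl group. The new conjugated diene should add to that, and the cis geometry should give a bit back.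

Now an energy is needed, and with it a convention: unless something else is named, an energy here is an electronic energy at M06-2X/def2-TZVP on geometries from B3LYP-D3(BJ)/def2-SVP in the gas phase, and a barrier is counted from the reactant at its lowest located minimum. At this level the calculation gives a barrier of 32.2 kcal/mol. On the height of the climb, the forecast of 27.0 kcal/mol for the barrier came out 5.2 kcal/mol too low. For the energy of the whole step, the blind forecast of -20.0 kcal/mol for the reaction energy between the separate, relaxed molecules of the two sides at M06-2X/def2-TZVP came out 0.7 kcal/mol too low, which counts as a hit.

That was the bare electronic energy. Zero-point energy is the vibrational energy a molecule keeps even at absolute zero. Here going from electronic energy to electronic energy with zero-point energy lowers the barrier by 1.2 kcal/mol. Enthalpy adds the thermal energy of motion at a finite temperature. At this level going from electronic energy to enthalpy lowers the barrier by 1.6 kcal/mol. Free energy brings in entropy as well, here with every vibration treated as a harmonic oscillator. The calculation gives a barrier of 31.6 kcal/mol in free energy (harmonic, 1 atm) above the reactant at its lowest located minimum at M06-2X/def2-TZVP//B3LYP-D3(BJ)/def2-SVP in the gas phase. The treatment after Grimme blends each vibration's entropy from a harmonic oscillator's and a free rotor's, with more of the rotor the softer the vibration. With it the calculation gives a barrier of 31.5 kcal/mol in free energy (low modes after Grimme, 1 atm) above the reactant at its lowest located minimum at M06-2X/def2-TZVP//B3LYP-D3(BJ)/def2-SVP in the gas phase. The standard state is the concentration or pressure to which the free energy refers. With the harmonic treatment again, the calculation gives a barrier of 31.6 kcal/mol in free energy (harmonic, 1 M) above the reactant at its lowest located minimum at M06-2X/def2-TZVP//B3LYP-D3(BJ)/def2-SVP in the gas phase.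

The second choice is the starting point. Here the calculation also gives a barrier of 29.6 kcal/mol in electronic energy above the minimum at the reactant end of the path at M06-2X/def2-TZVP//B3LYP-D3(BJ)/def2-SVP in the gas phase.

The third choice is the level of theory: on this one geometry the barrier in electronic energy above the reactant at its lowest located minimum comes to 24.5 kcal/mol at B3LYP-D3(BJ)/def2-SVP, 22.6 kcal/mol at B3LYP-D3(BJ)/def2-TZVP, 33.5 kcal/mol at ωB97M-V/def2-SVP, 32.5 kcal/mol at ωB97X-D/def2-SVP and 32.2 kcal/mol at M06-2X/def2-TZVP. Finally the medium: going from the gas phase to a conductor-like polarizable continuum model of acetonitrile at B3LYP-D3(BJ)/def2-SVP lowers the barrier by 1.9 kcal/mol.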